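Question: along which sequence of bond changes does `[H]/N=C/C(N)N(N)N=C` fragment into `[H]/N=N/N=C` and `N/C=C\N`, where does the transition state lie, and what does the climb cost?

Start with the groups around the reacting atoms, using the labelled reactant `[H]/[N:8]=[CH:2]/[CH:1](N)[N:6](N=C)[NH2:9]`. C1 is a saturated carbon that bears a free amino group and is joined to two neighbours, the imine carbon C2 and the nitrogen N6. C2 is doubly bonded to the imine nitrogen N8, which carries one hydrogen of its own. N6 carries a methyleneamino group and the amino nitrogen N9, and H9 is one of the hydrogens on N9. Counting N8, C2, C1, N6, N9 and H9 gives the ring of six reacting atoms at the transition state. Within it N8-H9 forms, H9-N9 breaks and C1-N6 breaks. In the drawn products C1-C2 rises to a double bond, N6-N9 rises to a double bond, and N8-C2 drops to a single bond.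

From the structures alone, the forecaster reasoned that the amino group on C1 would steady positive character left on that carbon as the link to N6 lengthens. It reasoned that N6 could tolerate the matching negative character, which should be relieved as the bond to N9 tightens. The heavy-atom cleavage was therefore expected to come ahead of the hydrogen shift. The forecaster thought the transfer of the hydrogen to a basic imine nitrogen would be easy and would trail the charge separation. With no intermediate between the two events, it expected a single saddle with the heavy atoms midway between the two ends. The forecaster judged that the heteroatoms should make this fragmentation easier than an all-carbon analogue, so it expected a moderate climb.

Now the path itself, under two conventions: barriers are counted from the minimum at the reactant end of the path; unless something else is named they are given in electronic energy, in the gas phase, at B3LYP-D3(BJ)/def2-SVP, and bond orders are Wiberg bond orders in the IAO basis. At the reactant end the things to look at are the gap between H9 and N8 and the length of the carbon-nitrogen link: at 1% of the stretch of the path in which the bonds change the electronic energy at B3LYP-D3(BJ)/def2-SVP in the gas phase is 9.8 kcal/mol above the minimum at the reactant end of the path, with N8-H9 at 2.28 Å (bond order 0.03), H9-N9 at 1.03 Å (0.89), C1-N6 at 1.59 Å (0.82). The next thing to ask is how the three bonds are ordered on the way across. The sequence: the blind forecast that C1-N6 would change before N8-H9 along the path holds: along the path C1-N6 changes before N8-H9. As for the two bonds to the migrating hydrogen, along the path H9-N9 and N8-H9 change together. On the number of stages, the blind forecast that the path would run in one stage holds: along the path the bonds change in one stage. Where is the saddle point? In the calculation the transition state comes at 75% of the stretch of the path in which the bonds change. The blind forecast that the transition state would be central holds: judged by how far the bond changes have come, the transition state is central. At the product end the hydrogen and the two separating fragments are again what to inspect: at 99% of the stretch of the path in which the bonds change the electronic energy at B3LYP-D3(BJ)/def2-SVP in the gas phase is 10.8 kcal/mol above the minimum at the reactant end of the path, with N8-H9 at 1.04 Å (bond order 0.82), H9-N9 at 1.84 Å (0.09), C1-N6 at 2.68 Å (0.04).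

That leaves the height of the climb. The path's own top corresponds to a 24.9 kcal/mol barrier in electronic energy above the minimum at the reactant end of the path at B3LYP-D3(BJ)/def2-SVP in the gas phase. A single-point energy on the same geometries yields a 34.0 kcal/mol barrier in electronic energy above the minimum at the reactant end of the path at ωB97M-V/def2-TZVP//B3LYP-D3(BJ)/def2-SVP in the gas phase. For the height, the blind forecast of 32.0 kcal/mol for the barrier in electronic energy above the minimum at the reactant end of the path at B3LYP-D3(BJ)/def2-SVP in the gas phase came out 7.1 kcal/mol too high.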